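Question: for the reaction `O=c1[nH]/c(=C\c2cccc(C[OH:2])n2)c(=O)[nH]/c1=C\c1ccccc1.CN(C)c1cc[n+:6]([C:4](C)=O)cc1.CC(=O)[O-:1]>>C[C:4](=O)[O:2]Cc1cccc(/C=c2\[nH]c(=O)/c(=C/c3ccccc3)[nH]c2=O)n1.CC(=O)[OH:1].CN(C)c1cc[n:6]cc1`, how high is the barrier and how long are O2-C4 and H2-O1 at the saddle point?

On seeing the structures, the forecaster thought that O2 would attack C4, that the acetate would remove H2 and that the neutral pyridine would leave in one event. The forecaster expected the reactants to be a tight ion pair in the gas phase. It reasoned that the acetate would be a very strong base there and that no alkoxide could stand beside the acid. The forecaster concluded that H2 should lie nearer to O1 than to O2 at the saddle point. The forecaster argued that the acyl cation should be a strongly activated electrophile. O2-C4 should therefore be partly formed at the transition state, longer than a normal single bond and well inside van der Waals contact. The dimethylamino group was thought to make the acyl group less electrophilic and the pyridine a poorer leaving group. The forecaster expected the ion pair to give up some electrostatic stabilisation and to reorganise. The forecaster reasoned that charge neutralisation should offset part of these costs, and it concluded on a figure for the barrier.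

Now the structures as drawn. In the substrate, O2 is a hydroxyl oxygen that carries H2 and stands on a methylene group attached to a pyridine ring. In the acetyl dimethylaminopyridinium, the acetyl carbon C4 is bonded to the ring nitrogen N6, which carries the formal positive charge. The dimethylamino group stands on the ring carbon opposite N6. The acetate carries the formal negative charge, and O1 is one of its oxygens. Between reactants and products, O2-C4 and H2-O1 form, and C4-N6 and O2-H2 break.

In kind, the step is an acyl transfer from an acyl pyridinium ion to an alcohol, with a carboxylate taking the proton.

Behind both energies and geometries stands OrbMol v2 (a neural network potential). The potential imitates ωB97M-V with def2-TZVPD. A small network taught on related steps at the potential's target DFT level corrected each electronic energy.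

For the energies, gas-phase electronic energy is meant, measured from the starting minimum; at the reactant end the molecules form a single complex.

On the height of the step, the computation finds a 5.7 kcal/mol barrier. The blind guess of 12.0 kcal/mol for the barrier proved 6.3 kcal/mol too high. The step as a whole comes with an energy of reaction of -28.3 kcal/mol, from start to end of the path, with the products together as one complex. Only one starting arrangement and conformer of the partners was followed.

The geometries come next. The reactants show C4-N6 at 1.47 Å at the path's reactant end and O2-H2 at 1.01 Å at the path's start. The products show O2-C4 measuring 1.35 Å at the end of the path and H2-O1 at 1.02 Å at the product end of the path. The bond orders are Wiberg values, computed with GFN2-xTB.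

For the bond to the pyridine nitrogen, the saddle point has C4-N6 of length 1.52 Å in the transition state and a bond order of 0.84 for C4-N6. For the new carbon-oxygen bond, the computed structure shows a bond order of 0.26 for O2-C4 and O2-C4 at 2.03 Å at the transition state. The forecast of 1.72 Å for O2-C4 turned out 0.31 Å too short. Around H2, the saddle point has a bond order of 0.37 for O2-H2 and a bond order of 0.46 for H2-O1. The two oxygen contacts of H2 come out as O2-H2 at 1.23 Å in the transition structure and H2-O1 at 1.18 Å at the saddle point. The forecast of 1.15 Å for H2-O1 was 0.03 Å too short. Electronic energies contain no zero-point energy, while a hydrogen moves in this step. The drawing leaves out a hydrogen bond from the former H2 to N6, present at the end. The path ends with the pyridine off the carbon, and a shallow adduct in between cannot be ruled out at the reference level.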